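The forecaster's first thought on seeing these structures was a question: which link should give way? I write the step out: `O=[c:7]1[o:9][n:2][c:6](-[c:8]2ccc(C3CCCC3)o2)[o:3]1>>O=[C:7]=[O:9].c1c[c:8]([N:2]=[C:6]=[O:3])oc1C1CCCC1`.

As drawn, from left to right, this step is a loss of carbon dioxide from a dioxazolone to an isocyanate (the Lossen type).

I read the drawing. The ring has five atoms: C7, O9, N2, C6 and O3. C7 also carries a carbonyl oxygen. C6 carries the furan ring through C8, and the furan ring carries a cyclopentyl group. In the isocyanate, C8 is bound to N2, N2 is doubly bound to C6, and C6 is doubly bound to O3. C7 and O9 leave with the carbonyl oxygen as carbon dioxide. So C8-N2 forms. C8-C6, N2-O9 and C7-O3 break. Settled.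

Now the reasoning from the structures alone. The forecaster reasoned that N2-O9 would be the weakest link. It expected the stretching of that bond to lead the motion. It reasoned that electron deficiency would build on N2 as the bond lengthened. The furan ring should then begin to bridge between C6 and N2. The forecaster thought that the furan oxygen and the remote alkyl group would push electron density toward C8. It argued that this push would favour the shift of C8 and keep the event free of a nitrene. The loss of carbon dioxide should supply a strong pull. The forecaster reasoned that breaking the ring and N2-O9 before much of the new bond was made would have to be paid for in the barrier. That cost was what it expected to set the height.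

The forecaster pictured a bridged transition state. C8-C6 should be clearly stretched but still far from broken. C8-N2 should be only partly formed. The carbon dioxide fragment should already be well separated. The forecaster reasoned that the two changes at C8 would both stand near mid-course. It expected the leaving fragment to be further on. The forecaster concluded that the transition state would be central overall.

I turn to the calculation. Unless something else is named, barriers are counted from the minimum at the reactant end of the path and given in enthalpy, in the gas phase, at ωB97M-V/def2-TZVP//B3LYP-D3(BJ)/def2-SVP.

I take the whole step. The calculation has a -42.6 kcal/mol reaction energy at ωB97M-V/def2-TZVP//B3LYP-D3(BJ)/def2-SVP in the gas phase, in enthalpy, between the minima at the two ends of the path.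

How high is the climb? Keeping the structures of the saddle point and of the minima on both sides as B3LYP-D3(BJ)/def2-SVP gave them, the barrier in enthalpy above the minimum at the reactant end of the path in the gas phase is 36.5 kcal/mol at B3LYP-D3(BJ)/def2-SVP, 32.4 kcal/mol at B3LYP-D3(BJ)/def2-TZVP, 47.2 kcal/mol at M06-2X/6-31G(d), 44.2 kcal/mol at ωB97X-D/def2-SVP and 40.2 kcal/mol at ωB97M-V/def2-TZVP. The blind forecast of 33.0 kcal/mol for the barrier in enthalpy above the minimum at the reactant end of the path at ωB97M-V/def2-TZVP//B3LYP-D3(BJ)/def2-SVP in the gas phase lies 7.2 kcal/mol under the calculated value.

Next, the geometry. I take the new bond. The path closes with C8-N2 at 1.37 Å at the product end of the path. The saddle point has C8-N2 at 2.07 Å at the transition state. The forecast of 1.98 Å for C8-N2 is 0.09 Å shorter than the calculated value and counts as a hit.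

Now the bond that breaks at C8. The path opens with C8-C6 at 1.44 Å at the reactant end of the path. The saddle point shows C8-C6 at 1.49 Å at the transition state. The forecast of 1.72 Å for C8-C6 is 0.23 Å longer than the calculated value.

Then the two ring bonds. The path opens with N2-O9 at 1.41 Å at the reactant end of the path and C7-O3 at 1.38 Å. The saddle point shows N2-O9 at 1.96 Å at the transition state and C7-O3 at 1.96 Å.

How far has each bond come? By bond order is meant the Wiberg bond order in the IAO basis, by charge the IAO charge, at B3LYP-D3(BJ)/def2-SVP. I set the ring bond beside the bond at C6: the bond order of N2-O9 at the transition state, 0.35, is smaller than that of C8-C6, 0.90. C8-N2 has covered 19% of the way to its product bond order at the transition state, and C8-C6 has covered 18% of the way to its product bond order. Both changes at C8 fall short of the mid-course that the forecaster expected. N2-O9 has covered 65% of the way to its product bond order, and C7-O3 has covered 69% of the way to its product bond order. On average the four forming and breaking bonds stand at 43% of their change in bond order. The blind forecast that the transition state would be central holds: this is a central transition state.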